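Let us put the step on the board: `c1cc(ccc1-c1nn(c(c1CC(C)C)-c1ccc(O)cc1)-c1[cH:4][cH:5][c:9](O)cc1)O.[CH3:8]>>n1(C2[CH:4][C@@H:5]([CH3:8])[C:9](O)=CC=2)nc(-c2ccc(O)cc2)c(c1-c1ccc(cc1)O)CC(C)C`.

The forecaster thought of this as a methyl radical attacking ring carbon C5, and it reasoned that the ring would give up its aromatic character in exchange for a new carbon-carbon sigma bond.

The step is an attack of a small carbon radical at a carbon of a six-membered aromatic ring.

We read the drawing together. The substrate has a five-membered ring with two adjacent nitrogens, and this ring bears an isobutyl group and three hydroxyphenyl rings. The ring under attack is the one on nitrogen: C9 carries the hydroxyl group, and C5 is bonded to C9 and C4. As drawn, C5-C8 forms, and C4-C5 and C5-C9 each drop to a single bond.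

The forecaster expected the step to be exothermic. It reasoned that the unpaired spin would sit on C9, on C4 and on the carbon para to C5. The forecaster judged that the hydroxyl group on C9 should stabilise the developing radical through its lone pair, and it thought the pyrazole nitrogen would contribute little from its spin node. The forecaster assumed the methyl radical to be nearly neutral in polarity, and it expected the hydroxyl group to lower the barrier by only a small amount. The forecaster reasoned that the loss of translational and rotational entropy on joining two fragments would add to the electronic barrier in the free energy. The forecaster reasoned that an exothermic step should have an early transition state, and it expected the forming C5-C8 bond to be long there.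

Now we turn to the calculation.

Both energies and geometries rest on OrbMol v2 (a neural network potential).

One convention goes on the board: counting starts at the separate molecules, with gas-phase free energy (low modes after Grimme, at 298 K and 1 atm).

Between the two sides we find a reaction energy of -5.4 kcal/mol between the isolated, relaxed molecules of the two sides. The step itself comes with a barrier of 18.5 kcal/mol. The blind forecast of 17.0 kcal/mol for the barrier came out 1.5 kcal/mol too low. A single starting conformer underlies the barrier.

Now for the two ring bonds at C5. We write C4-C5 at 1.38 Å at the path's reactant end and C5-C9 at 1.39 Å at the path's reactant end. Beside them go C4-C5 at 1.41 Å in the transition state and C5-C9 at 1.41 Å in the transition state. Then come C4-C5 at 1.50 Å in the path's last minimum and C5-C9 at 1.49 Å at the path's product end.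

That leaves the new bond. We write C5-C8 at 1.54 Å at the path's end, and then C5-C8 at 2.19 Å at the saddle point. The forecast of 2.31 Å for C5-C8 was 0.12 Å too long. The potential was fitted to ωB97M-V/def2-TZVPD. To agree with DFT on similar steps, the energy of the separated reactants was raised by four tenths of a kcal/mol.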